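I start with the drawing: `C[C:5](=[CH2:2])[C:3](Cl)=[CH2:4].FC(F)[CH:6]=[O:8]>>C[C:5]1=[C:3](Cl)[CH2:4][C@H:6](C(F)F)[O:8][CH2:2]1`. The diene `[CH2:2]=[C:5](C)[C:3](=[CH2:4])Cl` has its two ends at C2 and C4. C3 bears the chlorine and C5 bears the methyl group. The aldehyde `[O:8]=[CH:6]C(F)F` carries the difluoromethyl group on C6. That carbon is a reacting atom. C4-C6 forms and C2-O8 forms. C2-C5, C3-C4 and C6-O8 drop to single bonds and C3-C5 rises to a double bond. Now I make the one change: the group on C6 becomes oxazol-2-yl, which gives `O=Cc1ncco1`. The diene stays as it is.

The forecaster reasoned that the difluoromethyl group would pull electrons from the carbonyl inductively and give nothing back. It thought C6 would then be strongly electrophilic. It expected the oxazol-2-yl group to withdraw electrons as well, mainly through its ring nitrogen. The forecaster argued that conjugation would also stabilize that free aldehyde. It reasoned that part of this conjugation would be lost at C6 on the way to the transition state. The forecaster concluded that the difluoromethyl member would have the lower barrier. It guessed a size for the gap as well.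

Unless the sentence names something else, read every energy as electronic energy at ωB97M-V/def2-TZVP on geometries from B3LYP-D3(BJ)/def2-SVP in the gas phase and every barrier as measured from the separated molecules. The members are compared by their exo transition states, and the endo ones are left out. The blind forecast that the difluoromethyl member would have the lower barrier holds: the barrier in electronic energy above the separated molecules at ωB97M-V/def2-TZVP//B3LYP-D3(BJ)/def2-SVP in the gas phase for the difluoromethyl member, 18.6 kcal/mol, is lower than that for the oxazol-2-yl member, 23.1 kcal/mol. As for the size of the gap, the blind forecast of 2.5 kcal/mol for the gap by which the difluoromethyl member would lie below the other, both barriers taken in electronic energy above the separated molecules at ωB97M-V/def2-TZVP//B3LYP-D3(BJ)/def2-SVP in the gas phase, came out 2.0 kcal/mol too small, which counts as a hit. With the group on C6 swapped, the barrier in electronic energy above the separated molecules at ωB97M-V/def2-TZVP//B3LYP-D3(BJ)/def2-SVP in the gas phase of the oxazol-2-yl member lies 4.5 kcal/mol above that of the difluoromethyl member.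

I turn to the two transition states. The charges are IAO charges and the bond orders are of Wiberg's kind, in the IAO basis, at B3LYP-D3(BJ)/def2-SVP. The group sits on C6, so I ask about C4-C6 next. C4-C6 at the transition state of the difluoromethyl member, 2.03 Å, is shorter than that bond at the transition state of the oxazol-2-yl member, 2.12 Å. Now the oxygen end, C2-O8. C2-O8 at the transition state of the difluoromethyl member, 2.13 Å, is longer than that bond at the transition state of the oxazol-2-yl member, 1.97 Å. I stay with the difluoromethyl member for a moment: at the transition state of the difluoromethyl member, C4-C6 is further along than C2-O8. I place each saddle point on its path. The transition state of the difluoromethyl member is early, and the transition state of the oxazol-2-yl member is central.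

Now the charges. The charge on O8 at the transition state of the oxazol-2-yl member, -0.42 e, is more positive than that at the transition state of the difluoromethyl member, -0.45 e. At the diene end I find C2 with a charge of -0.14 e at the transition state of the difluoromethyl member, beside C2 with a charge of -0.12 e at the transition state of the oxazol-2-yl member. The two members are about the same in the charge on C4 and the charge on C6, all at the transition state.

Where does the step end? The reaction energy in electronic energy between the separate, relaxed molecules of the two sides at ωB97M-V/def2-TZVP//B3LYP-D3(BJ)/def2-SVP in the gas phase for the difluoromethyl member, -36.1 kcal/mol, is lower than that for the oxazol-2-yl member, -30.3 kcal/mol. I check the two barriers once more. The barrier in electronic energy above the separated molecules at B3LYP-D3(BJ)/def2-SVP in the gas phase for the difluoromethyl member, 11.3 kcal/mol, is lower than that for the oxazol-2-yl member, 17.6 kcal/mol.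

Which distance at the transition state goes along with the barrier in this pair?

In this pair the lower barrier in electronic energy above the separated molecules at ωB97M-V/def2-TZVP//B3LYP-D3(BJ)/def2-SVP in the gas phase goes with the longer C2-O8 distance at the transition state.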